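The propanoyl member: `CCC(=O)[C:3]1=[CH:9][O:4][C:1]1(C)C>>CCC(=O)[C:3]([CH:9]=[O:4])=[C:1](C)C`. The 4-acetylphenyl member: `CC(=O)c1ccc([C:3]2=[CH:9][O:4][C:1]2(C)C)cc1>>CC(=O)c1ccc([C:3]([CH:9]=[O:4])=[C:1](C)C)cc1`. The pair shown is made of two reactions of a single class: each time, from left to right as drawn, a four-electron ring opening of a 2H-oxete.

One thing changes between the two drawings: the group on C3. The propanoyl member has a propanoyl group there, the 4-acetylphenyl member a 4-acetylphenyl group. On the left-hand side, each member is a four-membered ring made of C1, O4, C9 and C3, with a double bond between C9 and C3. C1 carries two methyl groups, and C9 carries one hydrogen. On the right-hand side, the ring is gone: each member is an open chain in which C3 carries an aldehyde group, made of C9 and O4, and is double-bonded to C1.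

The bond changes are the same in both members. O4-C1 breaks, and that opens the ring. O4-C9 rises to a double bond, so C9 becomes the aldehyde carbon. C3-C1 rises to a double bond. C9-C3 drops to a single bond.

The changed group stands on C3 on both sides, so it sits on an atom whose bonds change. In the propanoyl member, the ketone carbon is attached directly to C3. In the 4-acetylphenyl member, a carbon of the benzene ring is attached to C3, and the ketone carbon of the acetyl group stands further off, at the para position of that ring.

Right-hand side less left-hand side, taken between the reactant and the product, each at its lowest located minimum: that is either member's reaction energy; lower means more negative or less positive, and a lower member is named only where the two differ by more than 1.0 kcal/mol; structures are not part of the comparison: reactants and products are those of B3LYP-D3(BJ)/def2-SVP, and so are the harmonic frequencies; the reaction energies compared come from the single level B3LYP-D3(BJ)/def2-SVP, for the gas phase; in the free energies the temperature is 298.15 K and each molecule is an ideal gas at 1 atm. In electronic energy the propanoyl member shows a reaction energy of -16.0 kcal/mol, the 4-acetylphenyl member one of -18.1 kcal/mol: the 4-acetylphenyl member is lower in reaction energy by 2.1 kcal/mol. The reaction energies in free energy are -17.7 kcal/mol (the propanoyl member) and -19.8 kcal/mol (the 4-acetylphenyl member): a difference of 2.1 kcal/mol, and the 4-acetylphenyl member lies lower. The difference, the 4-acetylphenyl member's reaction energy less the propanoyl member's, is what a formal exchange would cost or give: the 4-acetylphenyl member's reaction forwards together with the propanoyl member's backwards. As the kind of energy changes, the propanoyl member's reaction energy shifts by -1.7 kcal/mol, the 4-acetylphenyl member's by -1.7 kcal/mol; the difference is -2.1 kcal/mol both times: unchanged to the tenth. The count for this class covers 367 pairs built from 263 reactions: the median sizes are 1.4 kcal/mol for the shift of a reaction energy and 0.4 kcal/mol for the change of a difference; in eight pairs out of ten the change stays at 0.7 kcal/mol or less; ranking is possible in electronic energy for 302 pairs: in free energy the ranking comes out the same in 289, opposite in none, too close to call in 13; the pairs counted for the class include this pair. For one more pair from the class, take the difference as it stands in electronic energy and use that value in free energy: eight pairs out of ten stay within 0.7 kcal/mol; the ranking is kept in 289 of 302 ranked pairs; for a single reaction energy the median shift is 1.4 kcal/mol: at least twice a difference's 0.4 kcal/mol; the counts compare one setting with the other and give no verdict on the harmonic treatment. The rule holds exactly here: the difference is the same to the tenth at both settings; and the 4-acetylphenyl member keeps the lower reaction energy from electronic energy to free energy.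

How often such an estimate holds was counted on some computed cases of the class; for further cases it may hold less often.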